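`C[S@:4]([CH2:7][C:9](c1cccc(C(F)(F)F)c1)=[CH2:1])=[O:6]`

A methyl group and an oxygen sit on sulfur S4, and S4 is also bonded to the methylene C7. C7 is joined to C9, which carries a benzene ring with a trifluoromethyl group in the meta position and a double bond to the methylene end C1. The step as drawn is `C[S@:4]([CH2:7][C:9](c1cccc(C(F)(F)F)c1)=[CH2:1])=[O:6]>>C[S:4][O:6][CH2:1][C:9](c1cccc(C(F)(F)F)c1)=[CH2:7]`. The step drawn here, read from left to right, is a [2,3]-sigmatropic rearrangement of an allylic sulfoxide or selenoxide (the Mislow-Evans type). Reading the two sides, C1-O6 forms and C7-S4 breaks, while C9-C7 rises to a double bond, C1-C9 drops to a single bond and S4-O6 drops to a single bond. The reacting atoms form a ring of five atoms at the transition state.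

The forecaster reasoned that the electrons would move in a closed loop with no charges created. It expected the aryl ring on C9 to stay conjugated from start to end and to do little to the barrier. The forecaster judged that the unsubstituted methylene ends C1 and C7 would bring no penalty and no extra help. From these points the forecaster inferred a figure for the barrier. The forecaster reasoned that the strong polarized sulfur-oxygen bond of the sulfoxide would give way to a weaker one in the sulfenate. It argued that trading this and a carbon-sulfur bond for a carbon-oxygen bond would be an uphill exchange. The forecaster expected the sulfenate product to lie above the sulfoxide reactant in electronic energy.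

For the energies below, the level is ωB97M-V/def2-TZVP//B3LYP-D3(BJ)/def2-SVP in the gas phase, the energies are given in electronic energy and a barrier is counted from the reactant at its lowest located minimum, unless something else is named. The climb to the saddle point is a barrier that comes to 25.4 kcal/mol above the reactant at its lowest located minimum, in electronic energy at ωB97M-V/def2-TZVP//B3LYP-D3(BJ)/def2-SVP in the gas phase. The blind forecast of 23.0 kcal/mol for the barrier in electronic energy above the reactant at its lowest located minimum at ωB97M-V/def2-TZVP//B3LYP-D3(BJ)/def2-SVP in the gas phase came out 2.4 kcal/mol too low.

With zero-point energy, the calculation has a barrier that comes to 24.5 kcal/mol above the reactant at its lowest located minimum, in electronic energy with zero-point energy at ωB97M-V/def2-TZVP//B3LYP-D3(BJ)/def2-SVP in the gas phase. Enthalpy comes next, with a barrier that comes to 24.2 kcal/mol above the reactant at its lowest located minimum, in enthalpy at ωB97M-V/def2-TZVP//B3LYP-D3(BJ)/def2-SVP in the gas phase. Free energy then enters as a barrier that comes to 25.2 kcal/mol above the reactant at its lowest located minimum, in free energy (harmonic, 1 atm) at ωB97M-V/def2-TZVP//B3LYP-D3(BJ)/def2-SVP in the gas phase.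

The treatment of low modes after Grimme gives each vibration an entropy between that of a harmonic oscillator and that of a free rotor, closer to the rotor the softer the vibration, while zero-point energy and enthalpy stay harmonic. That treatment gives a barrier that comes to 24.8 kcal/mol above the reactant at its lowest located minimum, in free energy (low modes after Grimme, 1 atm) at ωB97M-V/def2-TZVP//B3LYP-D3(BJ)/def2-SVP in the gas phase. For the other standard state, the two free energies stand at a barrier that comes to 25.2 kcal/mol above the reactant at its lowest located minimum, in free energy (harmonic, 1 M) at ωB97M-V/def2-TZVP//B3LYP-D3(BJ)/def2-SVP in the gas phase and a barrier that comes to 24.8 kcal/mol above the reactant at its lowest located minimum, in free energy (low modes after Grimme, 1 M) at ωB97M-V/def2-TZVP//B3LYP-D3(BJ)/def2-SVP in the gas phase.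

The step lands on a 1.2 kcal/mol reaction energy between the reactant and the product, each at its lowest located minimum, in electronic energy at ωB97M-V/def2-TZVP//B3LYP-D3(BJ)/def2-SVP in the gas phase. The blind forecast of 7.0 kcal/mol for the reaction energy in electronic energy between the reactant and the product, each at its lowest located minimum at ωB97M-V/def2-TZVP//B3LYP-D3(BJ)/def2-SVP in the gas phase came out 5.8 kcal/mol too high. The path itself ends on a 0.8 kcal/mol reaction energy between the minima at the two ends of the path, in electronic energy at ωB97M-V/def2-TZVP//B3LYP-D3(BJ)/def2-SVP in the gas phase. The calculation also has a -11.6 kcal/mol reaction energy between the minima at the two ends of the path, in electronic energy at B3LYP-D3(BJ)/def2-SVP in the gas phase.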